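At the reactant end of the path, before any bond has started to change, the system is a single molecule, `C[N:10]1[C:3](=[O:5])[C:4](=[O:2])[CH:8]=[C:7]1c1ccc(-c2ccco2)cc1`. Its five-membered ring runs N10, C3, C4, C8, C7 and back to N10. C3 and C4 are neighbouring ring carbons, and each carries a doubly bonded oxygen: O5 on C3, O2 on C4. N10 carries a methyl group and is bonded to C3 and to C7 in the ring. C8 carries one hydrogen and is joined to C7 by the ring's carbon-carbon double bond. C7 carries a phenyl ring, and that phenyl ring has, in its para position, a furan ring attached through the carbon next to the furan oxygen. The step as drawn is `C[N:10]1[C:3](=[O:5])[C:4](=[O:2])[CH:8]=[C:7]1c1ccc(-c2ccco2)cc1>>C/[N:10]=[C:7](\c1ccc(-c2ccco2)cc1)[CH:8]=[C:4]=[O:2].[C-:3]#[O+:5]`. As drawn, from left to right, this step is a loss of carbon monoxide from a pyrrole-2,3-dione to an imidoylketene.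

The account of the step begins at C3, the ring atom between N10 and C4. Two bonds break, N10-C3 and C3-C4, and these are the two ring bonds of C3. C3 bears no group beyond O5, and the two atoms leave the ring as carbon monoxide, `[C-:3]#[O+:5]`, in which C3-O5 is drawn as a triple bond, with a formal negative charge on C3 and a formal positive charge on O5. The drawing shows no new bond between previously unbonded atoms. What stays behind is an open chain, `C/[N:10]=[C:7](/[CH:8]=[C:4]=[O:2])c1ccc(-c2ccco2)cc1`, running from N10 through C7 and C8 to C4 and ending at O2. Three bonds of that chain are redrawn. N10-C7 rises to a double bond, and N10, still carrying its methyl group, ends as the nitrogen of a carbon-nitrogen double bond. C8-C7 drops to a single bond. C4-C8 rises to a double bond, and C4 stands between two double bonds, one to C8 and one to O2, as the central carbon of the ketene unit. On the chain the groups stay where the ring had them: the methyl group on N10, the aryl group on C7, the hydrogen on C8. The phenyl and furan rings hold none of the bonds that change, and they come through the step as drawn in the reactant. The two drawn ends fix which bonds change; the points between them belong to the path followed down from the saddle point in both directions.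

How far a bond has come means the share that it has made of its change in Wiberg bond order between the path's two ends; energies are electronic, at B3LYP-D3(BJ)/def2-SVP, in the gas phase, counted from the minimum at the reactant end of the path. The step has a barrier of 45.8 kcal/mol and a reaction energy of +38.7 kcal/mol. The saddle point in numbers: N10-C3 2.08 Å (bond order 0.33) and C3-C4 2.31 Å (bond order 0.22). At the saddle point the two breaking bonds have come 74% of their way on the mean; its class, 49 steps computed alike, has a median of 75%, with eight of ten from 71% to 78%: this step lies inside that span. These steps split at their median reaction energy, +39.7 kcal/mol: the less uphill half has its saddle points at a median of 73%, the other half at 75%: in this class the bonds have come less far at the saddle points of the less uphill steps; this step is of the less uphill half. Three classes, computed alike and ordered by their median reaction energies, each with that median and, behind it, the median of how far the bonds have come at its saddle points: 78 steps of the kind a Diels-Alder reaction with an alkyne as the dienophile: -54.9 kcal/mol, 29%; 174 steps of the kind a 6 pi electrocyclic ring closure: -22.7 kcal/mol, 40%; this step's own class, 49 steps: +39.7 kcal/mol, 75%. Eight of ten or more of the steps of this step's class keep within 4 points of its median; allow for as much on a next step of the class; less far the less uphill that next step is. This step's reaction energy is better taken from ωB97M-V/def2-TZVP, which on the same geometries gives +29.3 kcal/mol. At ωB97M-V/def2-TZVP the median reaction energy for this step's class would be about +31 kcal/mol in place of +39.7 kcal/mol.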